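`O=[N+]([O-])/[CH:2]=[CH:5]/[CH:3]=[CH2:1].CCC(=O)/[CH:7]=[CH:6]\C`

Look at the bonds you have to make: C1-C7 forms and C2-C6 forms in this reaction: `O=[N+]([O-])/[CH:2]=[CH:5]/[CH:3]=[CH2:1].CCC(=O)/[CH:7]=[CH:6]\C>>CCC(=O)[C@@H:7]1[CH2:1][CH:3]=[CH:5][C@H:2]([N+](=O)[O-])[C@@H:6]1C`. Nothing has to break outright. Instead, C1-C3 drops to a single bond, C5-C2 drops to a single bond, C7-C6 drops to a single bond, and C3-C5 rises to a double bond. Now read the ring off the product: C1, C3, C5, C2, C6 and C7 make a ring of six atoms. C2 carries the nitro group, C6 the methyl group and C7 the propanoyl group. The saddle point in the calculation is endo, with the propanoyl carbonyl group s-cis to the reacting C7-C6 double bond.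

As drawn, from left to right, this step is a Diels-Alder reaction.

So what is open? How high is the barrier at this one saddle point? Which kind of energy do you quote it in? And from where do you start counting?

Begin with one convention. The setting, unless another is named: electronic energy, ωB97M-V/def2-TZVP//B3LYP-D3(BJ)/def2-SVP, the gas phase, with a barrier measured from the separated molecules. How high, then? The calculation places the saddle point at a 17.1 kcal/mol barrier in electronic energy above the separated molecules at ωB97M-V/def2-TZVP//B3LYP-D3(BJ)/def2-SVP in the gas phase.

Now walk through the kinds of energy, starting from that bare value. Next in line stands a 19.1 kcal/mol barrier in electronic energy with zero-point energy above the separated molecules at ωB97M-V/def2-TZVP//B3LYP-D3(BJ)/def2-SVP in the gas phase.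

What about enthalpy? The enthalpy of activation is the enthalpy of the transition state minus that of the reactants, which is the electronic energy difference with zero-point energy, thermal energy and the pressure-volume term included. Computed, it comes to an 18.1 kcal/mol barrier in enthalpy above the separated molecules at ωB97M-V/def2-TZVP//B3LYP-D3(BJ)/def2-SVP in the gas phase. The barrier, counted from the separated molecules, moves by 1.0 kcal/mol when enthalpy takes the place of electronic energy at B3LYP-D3(BJ)/def2-SVP in the gas phase: the two values count as about the same.

Free energy is the next stop. The harmonic treatment brings you to a 33.1 kcal/mol barrier in free energy (harmonic, 1 atm) above the separated molecules at ωB97M-V/def2-TZVP//B3LYP-D3(BJ)/def2-SVP in the gas phase. The barrier, counted from the separated molecules, rises by 16.0 kcal/mol when free energy (harmonic, 1 atm) takes the place of electronic energy at B3LYP-D3(BJ)/def2-SVP in the gas phase. And the low modes? Treated after Grimme, they bring you to a 33.6 kcal/mol barrier in free energy (low modes after Grimme, 1 atm) above the separated molecules at ωB97M-V/def2-TZVP//B3LYP-D3(BJ)/def2-SVP in the gas phase.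

What of the standard state? The harmonic treatment now stands at a 31.2 kcal/mol barrier in free energy (harmonic, 1 M) above the separated molecules at ωB97M-V/def2-TZVP//B3LYP-D3(BJ)/def2-SVP in the gas phase. The treatment after Grimme stands at a 31.7 kcal/mol barrier in free energy (low modes after Grimme, 1 M) above the separated molecules at ωB97M-V/def2-TZVP//B3LYP-D3(BJ)/def2-SVP in the gas phase.

From where have you been counting? Every barrier up to here starts at the separated molecules. The two partners also form a complex, and that gives you a second zero. Count from that complex and the saddle point stands at a 22.0 kcal/mol barrier in electronic energy above the complex of the two partners at ωB97M-V/def2-TZVP//B3LYP-D3(BJ)/def2-SVP in the gas phase. In free energy, the same saddle point comes out at a 27.1 kcal/mol barrier in free energy (harmonic, 1 M) above the complex of the two partners at ωB97M-V/def2-TZVP//B3LYP-D3(BJ)/def2-SVP in the gas phase. Counted from the complex of the two partners the barrier in electronic energy at B3LYP-D3(BJ)/def2-SVP in the gas phase is 6.4 kcal/mol higher than counted from the separated molecules. Keep basis-set superposition in mind: with a double-zeta basis, partners that sit close use each other's basis functions, so the complex and the saddle point both come out a few kcal/mol too low relative to the separated molecules.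

Where does the step lead? The path shows a reaction energy of -36.5 kcal/mol in electronic energy between the minima at the two ends of the path at B3LYP-D3(BJ)/def2-SVP in the gas phase. The step has a reaction energy of -41.7 kcal/mol in electronic energy between the minima at the two ends of the path at ωB97M-V/def2-TZVP//B3LYP-D3(BJ)/def2-SVP in the gas phase.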